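In `C[C@@H:6]([CH:5]=[CH2:3])[O:2][CH-:9][c:4]1ccccc1>>C/[CH:6]=[CH:5]\[CH2:3][C@@H:9]([O-:2])[c:4]1ccccc1`, C3-C9 has to form and C6-O2 has to break. As drawn, from left to right, this step is a [2,3]-Wittig rearrangement. One molecule enters and one leaves. The negative charge stands on C9 in the reactant, the carbon that carries O2 and the phenyl ring through C4; in the product it stands on O2, which stays bonded to C9. C6 keeps its methyl group and parts from O2, while the terminal methylene carbon C3 becomes attached to C9. C5-C6 rises to a double bond and C3-C5 drops to a single bond.

How high does the saddle point between these two structures lie? And when one speaks of the barrier of this step, which number is meant: in which kind of energy, and counted from where?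

The setting, unless another is named: electronic energy, ωB97M-V/def2-TZVP//B3LYP-D3(BJ)/def2-SVP, the gas phase, with a barrier measured from the reactant at its lowest located minimum. The calculation assigns the step a barrier that comes to 10.0 kcal/mol above the reactant at its lowest located minimum, in electronic energy at ωB97M-V/def2-TZVP//B3LYP-D3(BJ)/def2-SVP in the gas phase. That figure is the bare electronic energy, and the vibrations of the molecule enter next. Zero-point energy is the vibrational energy that a molecule retains even in its lowest vibrational state. Next comes a barrier that comes to 9.2 kcal/mol above the reactant at its lowest located minimum, in electronic energy with zero-point energy at ωB97M-V/def2-TZVP//B3LYP-D3(BJ)/def2-SVP in the gas phase. What does this term do to the energies of the optimisation itself? At B3LYP-D3(BJ)/def2-SVP in the gas phase, electronic energy with zero-point energy in place of electronic energy moves the barrier, counted from the reactant at its lowest located minimum, by 0.8 kcal/mol: the two values count as about the same.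

Enthalpy is the next kind, and the step shows a barrier that comes to 9.0 kcal/mol above the reactant at its lowest located minimum, in enthalpy at ωB97M-V/def2-TZVP//B3LYP-D3(BJ)/def2-SVP in the gas phase. Free energy comes after that, with a barrier that comes to 9.6 kcal/mol above the reactant at its lowest located minimum, in free energy (harmonic, 1 atm) at ωB97M-V/def2-TZVP//B3LYP-D3(BJ)/def2-SVP in the gas phase. And on the energies of the optimisation? At B3LYP-D3(BJ)/def2-SVP in the gas phase, free energy (harmonic, 1 atm) in place of electronic energy moves the barrier, counted from the reactant at its lowest located minimum, by 0.4 kcal/mol: the two values count as about the same. The treatment of the low modes is the next choice, and it gives a barrier that comes to 9.5 kcal/mol above the reactant at its lowest located minimum, in free energy (low modes after Grimme, 1 atm) at ωB97M-V/def2-TZVP//B3LYP-D3(BJ)/def2-SVP in the gas phase. The standard state is the last choice: the harmonic treatment has a barrier that comes to 9.6 kcal/mol above the reactant at its lowest located minimum, in free energy (harmonic, 1 M) at ωB97M-V/def2-TZVP//B3LYP-D3(BJ)/def2-SVP in the gas phase, and the treatment of the low modes has a barrier that comes to 9.5 kcal/mol above the reactant at its lowest located minimum, in free energy (low modes after Grimme, 1 M) at ωB97M-V/def2-TZVP//B3LYP-D3(BJ)/def2-SVP in the gas phase.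

Where does the count begin? Every figure so far stands on the reactant at its lowest located minimum. The path also has a minimum at its reactant end, a starting point of its own. Counted from there, the saddle point carries a barrier that comes to 10.1 kcal/mol above the minimum at the reactant end of the path, in electronic energy at ωB97M-V/def2-TZVP//B3LYP-D3(BJ)/def2-SVP in the gas phase.

The step shows a -25.2 kcal/mol reaction energy between the minima at the two ends of the path, in electronic energy at ωB97M-V/def2-TZVP//B3LYP-D3(BJ)/def2-SVP in the gas phase. The optimisation finds a -22.2 kcal/mol reaction energy between the minima at the two ends of the path, in electronic energy at B3LYP-D3(BJ)/def2-SVP in the gas phase.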